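I look at what the forecaster saw: `CC(C)Cc1cc[c:1](-[c:6]2[n:7][o:3][c:8](=O)[o:4]2)cn1>>CC(C)Cc1cc[c:1]([N:7]=[C:6]=[O:4])cn1.O=[C:8]=[O:3]`. The forecaster thought at once of one motion that would open the ring and move the pyridine. The step drawn here, read from left to right, is a loss of carbon dioxide from a dioxazolone to an isocyanate (the Lossen type).

I read the drawing next. The left side has a pyridine with an isobutyl group on it. The same pyridine carries a five-membered ring. C1 is the pyridine carbon joined to C6. From C6 the ring runs through N7, O3, C8 and O4 and back to C6. C8 also bears a carbonyl oxygen. On the right side C1 is bonded to N7. N7, C6 and O4 make up the isocyanate chain. C8 leaves with O3 and its carbonyl oxygen as carbon dioxide. So C1-N7 forms. C1-C6 breaks. N7-O3 breaks. C8-O4 breaks. I commit to that list.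

Now the forecaster's reasoning. The forecaster reasoned that N7-O3 would be the easiest bond to break. It reasoned that the loss of carbon dioxide would supply a large driving force. The forecaster argued that C1 would have to bridge C6 and N7 while the ring opened. That bridge should cost some conjugation between the pyridine and C6. The forecaster judged that an electron-poor pyridine would be a reluctant migrating group and that this would raise the barrier. The forecaster inferred a figure for the barrier from these opposing pulls.

The forecaster then pictured the transition state. It reasoned that N7-O3 would be stretched toward cleavage there. It reasoned that C1-C6 would be only partly broken, with C1 bridging toward N7. The forecaster assumed that the new C1-N7 bond would be only partly formed and that carbon dioxide would still be attached. The forecaster concluded that the transition state would be central.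

I turn to the energy. The level is ωB97M-V/def2-TZVP//B3LYP-D3(BJ)/def2-SVP in the gas phase and the energies are given in electronic energy, unless something else is named; a barrier is counted from the minimum at the reactant end of the path. How high is the climb? In the calculation, the barrier in electronic energy above the minimum at the reactant end of the path in the gas phase, always with the saddle point and the minima on both sides as optimised at B3LYP-D3(BJ)/def2-SVP, comes to 41.7 kcal/mol at B3LYP-D3(BJ)/def2-SVP, 46.4 kcal/mol at M06-2X/6-311+G(d,p), 49.0 kcal/mol at M06-2X/def2-TZVP, 45.1 kcal/mol at ωB97X-D/def2-TZVP and 44.3 kcal/mol at ωB97M-V/def2-TZVP. The blind forecast of 33.0 kcal/mol for the barrier in electronic energy above the minimum at the reactant end of the path at ωB97M-V/def2-TZVP//B3LYP-D3(BJ)/def2-SVP in the gas phase lies 11.3 kcal/mol under the calculated value. The whole step carries a -40.8 kcal/mol reaction energy in electronic energy between the minima at the two ends of the path at ωB97M-V/def2-TZVP//B3LYP-D3(BJ)/def2-SVP in the gas phase. I try a surrounding medium now. Going from the gas phase to the SMD (solvation model based on density) continuum model of acetonitrile at B3LYP-D3(BJ)/def2-SVP, in electronic energy, moves the barrier, counted from the reactant at its lowest located minimum, by 0.5 kcal/mol, which counts as about the same. Going from the gas phase to the SMD (solvation model based on density) continuum model of toluene at B3LYP-D3(BJ)/def2-SVP, in electronic energy, moves the barrier, counted from the reactant at its lowest located minimum, by 0.1 kcal/mol, which counts as about the same.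

Now the geometry. I start with the bond that carries the pyridine away. The calculation has C1-C6 at 1.46 Å at the reactant end of the path and C1-C6 at 1.52 Å at the transition state. The forecast of 1.85 Å for C1-C6 is 0.33 Å longer than the calculated value.

I go into the ring. The optimised structures give N7-O3 at 1.41 Å at the reactant end of the path and N7-O3 at 1.93 Å at the transition state. The forecast of 1.95 Å for N7-O3 is 0.02 Å longer than the calculated value and counts as a hit.

Two bonds remain. The ring's carbon-oxygen bond comes with C8-O4 at 1.38 Å at the reactant end of the path and C8-O4 at 2.12 Å at the transition state. The new bond to the pyridine stands with C1-N7 at 2.14 Å and C1-N7 at 1.39 Å at the product end of the path.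

Lengths are one measure. I want a second one. The charges are IAO charges and the bond orders are of Wiberg's kind, in the IAO basis, at B3LYP-D3(BJ)/def2-SVP. The bonds around the pyridine carbon show a C1-N7 bond order of 0.17 at the transition state and a C1-C6 bond order of 0.85. The ring bonds on the way out show an N7-O3 bond order of 0.35 and a C8-O4 bond order of 0.20. The two carbon-oxygen bonds that stay show a C6-O4 bond order of 1.50 and an O3-C8 bond order of 1.67.

How far has each bond come? C1-N7 has made 15% of its change in bond order, and C1-C6 has made 20% of its change in bond order. N7-O3 has made 65% of its change in bond order, and C8-O4 has made 80% of its change in bond order. The four forming and breaking bonds have made 45% of their change in bond order on average. The step carries a synchronicity of 0.59 at the transition state. Along the path the bonds change in one stage. The blind forecast that the transition state would be central holds: this is a central transition state.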